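A: The bonds to make and break stand in `C[C:3]#[N+:1][C-:8](c1cccc(C#N)c1)[CH:2]=[C:6](C)[CH3:5]>>C/[CH:3]=[N:1]/[C:8](c1cccc(C#N)c1)=[CH:2]\[C:6](C)=[CH2:5]`: H5-C3 forms and H5-C5 breaks.

B: What class of step is that, as drawn?

A: As drawn, from left to right, this step is a [1,6] shift of hydrogen from a methyl group, cis to the dipole on the far carbon of the vinyl group, to the nitrile carbon of a C-vinyl nitrile ylide, giving a 2-azatriene.

B: Which groups sit on or next to the reacting atoms?

A: C3 carries a methyl group and is triple-bonded to N1. N1 bears the formal positive charge and C8 the formal negative one. C8 also holds the cyanophenyl ring and links N1 to C2. C5 is a methyl carbon on C6, and C6 bears another methyl group.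

B: What else has to happen in the drawing, beyond the move of the hydrogen?

A: C5-C6 rises to a double bond, C6-C2 drops to a single bond, C2-C8 rises to a double bond and N1-C3 drops from a triple to a double bond. The hydrogen crosses a chain of six atoms, counting both ends: C5, C6, C2, C8, N1, C3.

B: How long are the two bonds to H5 at the saddle point?

A: The optimised structure has 1.43 Å for H5-C3 and 1.31 Å for H5-C5 at the transition state. For comparison, the path starts with H5-C5 measuring 1.11 Å at the reactant end of the path and closes with H5-C3 measuring 1.11 Å at the product end of the path.

B: Bond orders are Wiberg bond orders in the IAO basis and charges are IAO charges, at B3LYP-D3(BJ)/def2-SVP. On that count, how far has each bond come?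

A: H5-C3 has made 42% of its change in bond order at the transition state, and H5-C5 has made 43% of its change in bond order.

B: Does either of them stand further along?

A: At the transition state, H5-C5 and H5-C3 are about equally far along. The calculation assigns a synchronicity of 0.99 at the transition state.

B: Where between reactant and product does this point lie, and how many stages does the path have?

A: The transition state is central, and the path has a single stage.

B: What does the carbon chain between the two ends look like there?

A: Along the chain the structure has a C5-C6 bond order of 1.24 at the transition state, a C6-C2 bond order of 1.53 and a C2-C8 bond order of 1.26. Next to it, the nitrogen link carries an N1-C8 bond order of 1.34.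

B: Does the migrating hydrogen travel with a different charge?

A: The computed values are a charge of 0.13 e on H5 at the reactant end of the path and a charge of 0.13 e on H5 at the transition state.

B: How high is the barrier, and where does the step end?

A: Unless something else is named, an energy here is an electronic energy at ωB97M-V/def2-TZVP on geometries from B3LYP-D3(BJ)/def2-SVP in the gas phase and a barrier is counted from the reactant at its lowest located minimum. In the calculation the climb comes out as a barrier that comes to 14.0 kcal/mol above the reactant at its lowest located minimum, in electronic energy at ωB97M-V/def2-TZVP//B3LYP-D3(BJ)/def2-SVP in the gas phase. The step ends with a -22.9 kcal/mol reaction energy between the reactant and the product, each at its lowest located minimum, in electronic energy at ωB97M-V/def2-TZVP//B3LYP-D3(BJ)/def2-SVP in the gas phase.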